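`C[Se@@:5]([CH2:8][C:9](C(F)(F)C(F)(F)F)=[CH2:1])=[O:3]>>C[Se:5][O:3][CH2:1][C:9](C(F)(F)C(F)(F)F)=[CH2:8]`

`C[Se@@:5]([CH2:8][C:9](c1ncco1)=[CH2:1])=[O:3]>>C[Se:5][O:3][CH2:1][C:9](c1ncco1)=[CH2:8]`

The two reactions shown share their class: either one, taken from left to right as drawn, is a [2,3]-sigmatropic rearrangement of an allylic sulfoxide or selenoxide (the Mislow-Evans type).

Both reactions share one frame. On the left-hand side of the pentafluoroethyl member and of the oxazol-2-yl member, a selenium atom, Se5, carries a methyl group, is double-bonded to the oxygen O3 and singly bonded to the methylene carbon C8. C8 is joined to C9, and C9 is double-bonded to the terminal methylene carbon C1. The right-hand side of each reaction has a new bond, C1-O3, which links the oxygen to the former alkene end. The bond C8-Se5 breaks, and C8 becomes the terminal methylene carbon. Se5-O3 drops to a single bond, which leaves Se5 with its methyl group and O3 as its two neighbours. C9-C8 rises to a double bond, and C1-C9 drops to a single bond. The one group that is changed stands on C9: a pentafluoroethyl group, joined through its difluorinated carbon, in the pentafluoroethyl member, and an oxazol-2-yl group, joined through the ring carbon between the ring oxygen and the ring nitrogen, in the oxazol-2-yl member. On both sides of each reaction, this group sits on C9, whose two carbon-carbon bonds swap between double and single, and next to C1 and C8, the carbons at which a bond forms and a bond breaks.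

For both members the reaction energy is taken between the reactant and the product, each at its lowest located minimum, right-hand side less left-hand side; the same structures, optimised at B3LYP-D3(BJ)/def2-SVP, are used for both kinds of energy, and the harmonic frequencies come from that level; lower means further towards the negative; at 1.0 kcal/mol or less apart, two reaction energies are too close to call; only the kind of energy changes; level and medium stay B3LYP-D3(BJ)/def2-SVP and the gas phase; the conditions behind a free energy are an ideal gas at 1 atm for each molecule, and 298.15 K. The reaction energies in electronic energy are -18.5 kcal/mol (the pentafluoroethyl member) and -16.6 kcal/mol (the oxazol-2-yl member); the pentafluoroethyl member's reaction energy is the lower of the two, by 1.9 kcal/mol. For the reaction energy in free energy the calculation returns -17.0 kcal/mol for the pentafluoroethyl member and -15.3 kcal/mol for the oxazol-2-yl member; the pentafluoroethyl member's reaction energy is the lower of the two, by 1.7 kcal/mol. The difference, the oxazol-2-yl member's reaction energy less the pentafluoroethyl member's, is itself a reaction energy: that of a formal exchange, the oxazol-2-yl member's reaction run forwards and the pentafluoroethyl member's run backwards. As the kind of energy changes, the pentafluoroethyl member's reaction energy shifts by +1.5 kcal/mol, the oxazol-2-yl member's by +1.3 kcal/mol; the difference between the two changes by 0.2 kcal/mol, from +1.9 kcal/mol to +1.7 kcal/mol. Within the class (66 counted pairs from 59 reactions), a reaction energy shifts by 0.5 kcal/mol in the median, a difference by 0.5 kcal/mol (sizes only); eight in ten differences change by 0.9 kcal/mol at most; for the 39 pairs that can be ranked in electronic energy, the ranking in free energy is the same in 33, reversed in none and too close to call in 6; this pair was itself counted for the class. Given a further pair from this class, the difference in electronic energy is kept as the estimate in free energy, with 0.9 kcal/mol either way covering eight cases out of ten; in 33 of the 39 ranked pairs the lower member stays the same; here the difference is no steadier than a single reaction energy, whose median shift is 0.5 kcal/mol against 0.5 kcal/mol; the accuracy of the harmonic treatment is not what these counts test. In this pair the difference changes by 0.2 kcal/mol, within the rule's 0.9 kcal/mol; and the pentafluoroethyl member keeps the lower reaction energy from electronic energy to free energy.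

How often such an estimate holds was counted on some computed cases of the class; for further cases it may hold less often.

On the same geometries the more reliable ωB97M-V/def2-TZVP gives electronic reaction energies of -13.8 kcal/mol for the pentafluoroethyl member and -12.0 kcal/mol for the oxazol-2-yl member.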